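The forecaster could see the two drawn structures, the list of bonds that change, the endo arrangement and the question asked; no energy, length or bond order from the calculation was available to it. As to the names, partner A is `[CH2:2]=[N+:3](C)[N-:7]C(C)=O`, which bears C2, N3 and N7, and partner B is `[CH2:8]=[CH:4]NC(C)=O`, which bears C4 and C8. In partner A the positively charged N3 carries a methyl group and sits between the methylene carbon C2 and the negatively charged N7, which bears an acetyl group. In partner B the alkene carbon C4 carries the acetamide nitrogen, and C8 is the unsubstituted methylene end. As drawn, C2-C4 forms and N7-C8 forms, so a five-membered ring with two adjacent nitrogen atoms closes, giving `CC(=O)N[C@H]1CN(C)N(C(C)=O)C1`.

The forecaster reasoned that the nitrogen lone pair of partner B would push electron density toward C8. It reasoned that C8 should therefore be the nucleophilic end of the alkene and that C4 should be the less nucleophilic one. In the forecaster's view C2 was the electrophilic terminus of partner A and N7 the nucleophilic one. The forecaster judged the given pairing of atoms to be an electronic mismatch, which should push the barrier above that of a matched addition. Against this, the forecaster thought partner A reactive, and it reasoned, mistakenly, that the acetyl group on N7 would keep it from being overly stabilised, when that group in fact stabilises partner A by delocalising the negative charge. A value of middling height above the complex was the barrier it expected. For the geometry, the forecaster argued that the carbon-carbon bond should run ahead of the carbon-nitrogen bond. C2-C4 was accordingly expected to be the shorter contact, and N7-C8 was expected to be the longer one. The forecaster assumed that both contacts would still be stretched and that the pi bonds would be only partly broken, so the transition state should lie midway along the path.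

Geometry comes before energy. The optimised saddle point has C2-C4 measuring 2.18 Å at the transition state. The forecast of 2.20 Å for C2-C4 was 0.02 Å too long, which counts as a hit. The other new contact appears with N7-C8 measuring 2.20 Å. For this carbon-nitrogen distance, the forecast of 2.45 Å for N7-C8 was 0.25 Å too long.

The question of height needs a convention: the level is ωB97M-V/def2-TZVP//B3LYP-D3(BJ)/def2-SVP in the gas phase and the energies are given in electronic energy, unless something else is named; a barrier is counted from the complex of the two partners. The calculation gives a barrier of 24.4 kcal/mol in electronic energy above the complex of the two partners at ωB97M-V/def2-TZVP//B3LYP-D3(BJ)/def2-SVP in the gas phase. On the climb, the blind forecast of 14.5 kcal/mol for the barrier in electronic energy above the complex of the two partners at ωB97M-V/def2-TZVP//B3LYP-D3(BJ)/def2-SVP in the gas phase was 9.9 kcal/mol too low.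

What remains is the position of the saddle point along the path, which is read from bond orders; the charges are IAO charges and the bond orders are of Wiberg's kind, in the IAO basis, at B3LYP-D3(BJ)/def2-SVP. At the saddle point C2-C4 has made 38% of its change in bond order at the transition state, and N7-C8 has made 34% of its change in bond order. The two pi bonds of the partners show a bond order of 1.38 for C2-N3 and a bond order of 1.50 for C4-C8. For the pair of new bonds, the two forming bonds have made 36% of their change in bond order on average. Regarding position, the blind forecast that the transition state would be central does not hold: the transition state is early.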